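A: The forecaster saw the step as drawn, with the bonds that change marked: `c1(ccc(-c2c(n3nc(N4CC[N:3](C(C)(C4)C)CCC[CH2:9][Br:7])ccc3n2)-c2ccncc2)cc1)F>>c1c2nc(-c3ccc(cc3)F)c(-c3ccncc3)n2nc(N2CC(C)(C)[N+:3]3(CCC[CH2:9]3)CC2)c1.[Br-:7]`. It could see no number from the calculation.

B: What can be read off that drawing?

A: N3 carries a four-carbon chain, and its terminal carbon C9 bears Br7. N3-C9 forms and C9-Br7 breaks. The product has a new five-membered ring and a formal positive charge on nitrogen, next to a bromide ion. The drawing shows a displacement of bromide by an amine of the same chain, which closes a ring.

B: What did the forecaster make of the charges?

A: The forecaster reasoned that a neutral molecule would become a separated cation and anion. It expected no stabilisation of those growing charges in the gas phase. The forecaster pictured a late, strongly polarised transition state. It expected C9-Br7 to be well stretched there and N3-C9 to be fairly short.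

B: And the barrier? What would push it up?

A: The forecaster thought the tether would bend the angle at C9 somewhat from linear at some cost in energy. It reasoned that the two methyl groups next to N3 would hinder the approach.

B: What would pull it down?

A: The forecaster judged that a good nucleophile and a good leaving group would moderate the barrier. It also expected the bromide to stay close to the ammonium centre at the saddle point, with substantial internal ion-pair attraction. Weighing all this, it guessed one barrier and one length for each of the two bonds.

B: What stands behind the numbers that answer this?

A: The source of the energies and structures is OrbMol v2, a neural network potential. Gas-phase electronic energy is meant, measured from the minimum on the reactant side.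

B: How high is the step?

A: The calculation shows a barrier of 27.3 kcal/mol. The blind guess of 25.0 kcal/mol for the barrier lay 2.3 kcal/mol too low. Next comes a reaction energy of 1.5 kcal/mol between the two end minima, with the products still together as an ion pair. The barrier belongs to a single initial conformer.

B: What about the two bonds at the saddle point?

A: Bond orders are Wiberg's, computed with GFN2-xTB. The computed structure shows a bond order of 0.37 for N3-C9 at the saddle and a bond order of 0.52 for C9-Br7.

B: And the distances, taking N3-C9 to begin with?

A: The product shows N3-C9 at 1.51 Å in the path's last minimum. The saddle point shows an N3-C9 length of 1.97 Å at the transition state. The forecast of 2.02 Å for N3-C9 lay 0.05 Å too long.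

B: Now C9-Br7?

A: The reactant has C9-Br7 of length 1.95 Å at the path's start. In the computed saddle point there is a C9-Br7 distance of 2.51 Å at the transition state. The forecast of 2.58 Å for C9-Br7 ended up 0.07 Å too long. The potential was fitted to ωB97M-V with def2-TZVPD. The uphill reaction energy belongs to the gas phase. A polar solvent stabilises the ammonium and bromide ions, and there such a ring closure runs downhill.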